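What the forecaster could see: the two structures, the bonds that change, the level and the medium. What it could not see: any number from the calculation.

The step as drawn: `Cl[C:7]1=[CH:1][CH:9]=[CH:4]C1.FC[CH:6]=[O:8]>>FC[C@@H:6]1[C@@H:4]2C[C@@:7](Cl)([CH:1]=[CH:9]2)[O:8]1`. As drawn, from left to right, this step is a hetero-Diels-Alder reaction of a diene with a heterodienophile. Partner A is `Cl[C:7]1=[CH:1][CH:9]=[CH:4]C1`, which bears C1, C4, C7 and C9, and partner B is `[O:8]=[CH:6]CF`, which bears C6 and O8.

Reading the drawing first. Two bonds form, C4-C6 and C7-O8. C7 bears the chlorine, C4 is the plain terminus of the diene, and a ring methylene joins the two, closing the five-membered ring of partner A. C6 is the aldehyde carbon and carries the fluoromethyl group. In the product, C9-C1 rises to a double bond, while C4-C9, C1-C7 and C6-O8 each drop to a single bond.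

Now the forecast. The forecaster reasoned that the carbonyl of partner B would be polarised and that the fluoromethyl group should lower the energy of its accepting orbital. It argued that the chlorine should make C7 the more nucleophilic terminus, which is probably mistaken, since chlorine's weak π donation favours the far terminus, C4. The forecaster inferred that the polarisation it had assumed would make the transition state strongly asynchronous. That should leave C4-C6 the shorter of the two new bonds at the transition state, with a definite length guessed for each. It reasoned that oxygen would be a poorer bond partner at long range, and it expected a comparatively extended C7-O8 for that reason. The forecaster expected a moderately exothermic reaction with bonds only partly formed at the saddle point, and it concluded that the transition state would be early. For the barrier, it reasoned that a cyclic diene and an activated aldehyde should lie below a typical all-carbon case. One value for the activation enthalpy was expected from that comparison.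

Now the calculation. Its path is the exo one, and the reacting atoms form a ring of six atoms at the transition state. The path runs in one stage.

Start with the carbon-carbon bond. The optimised structures have C4-C6 at 1.56 Å at the product end of the path and C4-C6 at 1.91 Å at the transition state. The forecast of 2.12 Å for C4-C6 turned out 0.21 Å too long.

The oxygen side gets the same treatment: the optimised structures have C7-O8 at 1.45 Å at the product end of the path and C7-O8 at 2.17 Å at the transition state. The forecast of 2.45 Å for C7-O8 turned out 0.28 Å too long.

How far have the bonds come? A scale comes in at this point: by bond order is meant the Wiberg bond order in the IAO basis, by charge the IAO charge, at B3LYP-D3(BJ)/def2-SVP. Inside the ring of partner A, the saddle point carries a bond order of 1.46 for C9-C1 at the transition state, a bond order of 1.30 for C4-C9 and a bond order of 1.39 for C1-C7. The carbonyl of partner B carries a bond order of 1.40 for C6-O8. The bonds being made stand at a bond order of 0.53 for C4-C6 and a bond order of 0.27 for C7-O8. C4-C6 has made 56% of its change in bond order, and C7-O8 has made 30% of its change in bond order. The two forming bonds have made 43% of their change in bond order on average. The blind forecast that the transition state would be early does not hold: this is a central transition state.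

Which way does charge go between the partners? The gap from the HOMO of partner B to the LUMO of partner A at B3LYP-D3(BJ)/def2-SVP, 6.6 eV, is larger than the gap from the HOMO of partner A to the LUMO of partner B at B3LYP-D3(BJ)/def2-SVP, 4.7 eV. On the charge side, partner A has given up 0.29 e of charge at the transition state, and partner B has taken up 0.29 e of charge at the transition state.

Energies come next. The setting, unless another is named: enthalpy, ωB97M-V/def2-TZVP//B3LYP-D3(BJ)/def2-SVP, the gas phase, with a barrier measured from the separated molecules.

What does it cost to bend the partners into shape? The electronic distortion energy of partner A at B3LYP-D3(BJ)/def2-SVP in the gas phase, 20.6 kcal/mol, is larger than that of partner B, 16.8 kcal/mol. Against that cost stands an electronic interaction energy of -23.9 kcal/mol between the two distorted partners at the transition state at B3LYP-D3(BJ)/def2-SVP in the gas phase.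

Over the whole step, the calculation reaches a reaction energy that comes to -11.4 kcal/mol in enthalpy between the separate, relaxed molecules of the two sides at ωB97M-V/def2-TZVP//B3LYP-D3(BJ)/def2-SVP in the gas phase.

Now the climb itself. In electronic energy the calculation has a barrier of 13.4 kcal/mol in electronic energy above the separated molecules at B3LYP-D3(BJ)/def2-SVP in the gas phase. Going from the gas phase to the SMD (solvation model based on density) continuum model of acetonitrile at B3LYP-D3(BJ)/def2-SVP, in electronic energy, moves the barrier, counted from the separated molecules, by 1.0 kcal/mol: the two values count as about the same. Going from the gas phase to the SMD (solvation model based on density) continuum model of toluene at B3LYP-D3(BJ)/def2-SVP, in electronic energy, raises the barrier, counted from the separated molecules, by 1.1 kcal/mol.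

Last, the enthalpy across the levels. On the geometries optimised at B3LYP-D3(BJ)/def2-SVP, the saddle point's and those of the minima on both sides, the barrier in enthalpy above the separated molecules in the gas phase comes to 15.0 kcal/mol at B3LYP-D3(BJ)/def2-SVP, 19.0 kcal/mol at B3LYP-D3(BJ)/def2-TZVP, 20.0 kcal/mol at M06-2X/def2-TZVP, 18.3 kcal/mol at ωB97X-D/def2-SVP and 19.2 kcal/mol at ωB97M-V/def2-TZVP. The blind forecast of 20.0 kcal/mol for the barrier in enthalpy above the separated molecules at ωB97M-V/def2-TZVP//B3LYP-D3(BJ)/def2-SVP in the gas phase turned out 0.8 kcal/mol too high, which counts as a hit.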